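Let us start with what is drawn. The diene partner is `Br[c:5]1[cH:2][cH:3][cH:8]o1`, a five-membered ring with one oxygen; C5 carries the bromine and sits next to that oxygen, and C8, the other carbon next to the oxygen, carries a hydrogen. The alkene partner is `C/[CH:7]=[CH:9]/C#N`, with a methyl group on C7 and a cyano group on C9. In the product `C[C@@H:7]1[C@H:8]2[CH:3]=[CH:2][C@:5](Br)(O2)[C@H:9]1C#N` the bonds C5-C9 and C8-C7 are new bonds, C5-C2 and C3-C8 each drop to a single bond, C9-C7 drops to a single bond as well, and C2-C3 rises to a double bond. The reacting atoms form a ring of six atoms at the transition state, and the approach we follow is the endo one.

What would one expect from the structures alone? The forecaster reasoned that the ring would have to give up its cyclic stabilisation on the way, and that the two new bonds would repay this only in part. It reasoned that the reaction should therefore release only a small amount of energy. The forecaster thought that the bromine on C5 would cost something in the product, where C5 becomes a bridgehead. The forecaster judged that the cyano group would help the alkene, and that the methyl group on C7 would push the barrier up.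

Now we need an energy, and first the convention: unless something else is named, an energy here is an electronic energy at ωB97M-V/def2-TZVP on geometries from B3LYP-D3(BJ)/def2-SVP in the gas phase, and a barrier is counted from the separated molecules. For the saddle point the calculation finds a 20.8 kcal/mol barrier in electronic energy above the separated molecules at ωB97M-V/def2-TZVP//B3LYP-D3(BJ)/def2-SVP in the gas phase. On the climb, the blind forecast of 25.0 kcal/mol for the barrier in electronic energy above the separated molecules at ωB97M-V/def2-TZVP//B3LYP-D3(BJ)/def2-SVP in the gas phase was 4.2 kcal/mol too high. The blind forecast of -8.0 kcal/mol for the reaction energy in electronic energy between the separate, relaxed molecules of the two sides at ωB97M-V/def2-TZVP//B3LYP-D3(BJ)/def2-SVP in the gas phase was 7.2 kcal/mol too high.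

That is one meaning of the barrier, and we go on through the kinds of energy. With the vibrational ground level counted in, going from electronic energy to electronic energy with zero-point energy at B3LYP-D3(BJ)/def2-SVP in the gas phase raises the barrier, counted from the separated molecules, by 1.3 kcal/mol. One step on, going from electronic energy to enthalpy at B3LYP-D3(BJ)/def2-SVP in the gas phase moves the barrier, counted from the separated molecules, by 0.6 kcal/mol, which counts as about the same. The free energy of activation is the free energy of the saddle point minus that of the starting molecules, at a stated temperature and standard state. Here going from electronic energy to free energy (harmonic, 1 atm) at B3LYP-D3(BJ)/def2-SVP in the gas phase raises the barrier, counted from the separated molecules, by 14.7 kcal/mol, and we arrive at a 35.4 kcal/mol barrier in free energy (harmonic, 1 atm) above the separated molecules at ωB97M-V/def2-TZVP//B3LYP-D3(BJ)/def2-SVP in the gas phase. Treating the low modes in the other way, we obtain a 35.9 kcal/mol barrier in free energy (low modes after Grimme, 1 atm) above the separated molecules at ωB97M-V/def2-TZVP//B3LYP-D3(BJ)/def2-SVP in the gas phase. Changing the standard state leaves us with a 33.5 kcal/mol barrier in free energy (harmonic, 1 M) above the separated molecules at ωB97M-V/def2-TZVP//B3LYP-D3(BJ)/def2-SVP in the gas phase. With both changes made, the same saddle point has a 34.0 kcal/mol barrier in free energy (low modes after Grimme, 1 M) above the separated molecules at ωB97M-V/def2-TZVP//B3LYP-D3(BJ)/def2-SVP in the gas phase.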